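`COc1ccc([C:1]#[N+:7][CH2-:8])cc1.CO[CH:2]=[CH2:9]`

A methoxy-bearing aryl ring sits on C1 of the ylide `COc1ccc([C:1]#[N+:7][CH2-:8])cc1`, and a methoxy group sits on C2 of methyl vinyl ether `CO[CH:2]=[CH2:9]`; the product is `COc1ccc([C:1]2=[N:7][CH2:8][CH2:9][C@@H:2]2OC)cc1`.

As drawn, from left to right, this step is a 1,3-dipolar cycloaddition of a nitrile ylide to an alkene.

In the ylide, C1 carries the aryl group and a triple bond to N7. N7 has a formal positive charge and is bonded to C8, a methylene end with a formal negative charge. C1, N7 and C8 make a chain of three atoms, and its two ends, C1 and C8, are the atoms that take up new bonds. In the alkene, C2 carries the methoxy oxygen and one hydrogen, and C9 is a methylene end with two hydrogens.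

Two bonds form: C1-C2 joins the aryl-bearing carbon to the methoxy-bearing carbon, and C8-C9 joins the two methylene ends. C2-C9 drops to a single bond. The carbon-nitrogen triple bond of the ylide appears as a double bond in the product, and both formal charges are gone. The new ring has five atoms, four carbons and one nitrogen, in the order C1, N7, C8, C9, C2. The aryl group and the methoxy group stand on neighbouring ring atoms. C2 bears four different groups in the product, namely hydrogen, methoxy, C1 and C9, and is drawn with one defined configuration.

All barriers rest on electronic energies from B3LYP-D3(BJ)/def2-SVP; every structure stays as optimised in the gas phase; a solvent model changes the energy alone; the zero of every barrier is the separated molecules.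

For this step a barrier of 6.1 kcal/mol in the gas phase stands beside one of 8.4 kcal/mol in a conductor-like polarizable continuum model of acetonitrile: the change of medium shifts the barrier by +2.3 kcal/mol.

Among the steps counted for the class, 166 in all, this change of medium moves the barrier by +1.8 kcal/mol in the median; +0.8 kcal/mol to +2.7 kcal/mol covers eight of ten steps; this step is one of the counted; it lies within that span.

Where a further step of this class comes in, to get the barrier in the conductor-like model of acetonitrile, add 1.8 kcal/mol to the one in the gas phase; the margin that goes with the estimate is 1.0 kcal/mol, the farthest that the span runs from its median; the margin speaks of the shift alone and leaves open whether the continuum model is right; the margin of this class is larger than half of its median shift (1.0 kcal/mol against 1.8 kcal/mol): in eight of ten counted steps the barrier shifts the same way, by +0.8 kcal/mol at one end and +2.7 kcal/mol at the other.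

With this step's own numbers the rule reads 6.1 kcal/mol plus 1.8 kcal/mol, or 7.9 kcal/mol; in the conductor-like model of acetonitrile the calculation finds 8.4 kcal/mol, so that 0.5 kcal/mol lies between the two, inside the margin; the barrier in the gas phase, left as it is, lies 2.3 kcal/mol from the value computed in the conductor-like model of acetonitrile.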